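`Cl[c:7]1o[cH:8][cH:2][cH:3]1.c1cc(C[CH:9]=[O:5])co1`

Six reacting atoms make up the ring in which the bonds change: C7, C3, C2 and C8 of the furan ring, and C9 and O5 of the aldehyde group, in the step `Cl[c:7]1o[cH:8][cH:2][cH:3]1.c1cc(C[CH:9]=[O:5])co1>>Cl[C@@:7]12O[C@@H:8]([CH:2]=[CH:3]1)[O:5][C@H:9]2Cc1ccoc1`.

The step drawn here, read from left to right, is a hetero-Diels-Alder reaction of a diene with a heterodienophile.

What do the structures say about the bonds? C7 carries the chlorine atom, and C7 and C8 are the two carbons bonded to the oxygen of the furan ring. The new bond C7-C9 forms, and the new bond C8-O5 forms. C9-O5 drops to a single bond. C3-C2 rises to a double bond, while C7-C3 and C2-C8 drop to single bonds. The transition state on this path is endo.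

How high is the barrier of this step, and what becomes of that figure when the kind of energy or the level is changed? To begin, the terms must be fixed: the level is ωB97M-V/def2-TZVP//B3LYP-D3(BJ)/def2-SVP in the gas phase, the energies are given in electronic energy and a barrier is counted from the separated molecules, unless something else is named. For this saddle point the calculation arrives at a barrier that comes to 22.4 kcal/mol above the separated molecules, in electronic energy at ωB97M-V/def2-TZVP//B3LYP-D3(BJ)/def2-SVP in the gas phase.

What happens as vibrations enter the count? The first stage of the ladder brings a barrier that comes to 24.2 kcal/mol above the separated molecules, in electronic energy with zero-point energy at ωB97M-V/def2-TZVP//B3LYP-D3(BJ)/def2-SVP in the gas phase.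

The next question concerns the enthalpy of activation. The enthalpy of activation is the difference in enthalpy between the transition state and the starting molecules. For this step the figure is a barrier that comes to 23.3 kcal/mol above the separated molecules, in enthalpy at ωB97M-V/def2-TZVP//B3LYP-D3(BJ)/def2-SVP in the gas phase.

Where does the saddle point stand in free energy? Here the step has a barrier that comes to 38.3 kcal/mol above the separated molecules, in free energy (harmonic, 1 atm) at ωB97M-V/def2-TZVP//B3LYP-D3(BJ)/def2-SVP in the gas phase. Another treatment of the low modes gives a barrier that comes to 38.8 kcal/mol above the separated molecules, in free energy (low modes after Grimme, 1 atm) at ωB97M-V/def2-TZVP//B3LYP-D3(BJ)/def2-SVP in the gas phase. A change of standard state then leads to a barrier that comes to 36.4 kcal/mol above the separated molecules, in free energy (harmonic, 1 M) at ωB97M-V/def2-TZVP//B3LYP-D3(BJ)/def2-SVP in the gas phase. With both choices made, the step shows a barrier that comes to 36.9 kcal/mol above the separated molecules, in free energy (low modes after Grimme, 1 M) at ωB97M-V/def2-TZVP//B3LYP-D3(BJ)/def2-SVP in the gas phase.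

What do other levels give on the same geometries? Side by side, the barrier in electronic energy above the separated molecules in the gas phase, always with the saddle point and the minima on both sides as optimised at B3LYP-D3(BJ)/def2-SVP, comes to 20.1 kcal/mol at B3LYP-D3(BJ)/def2-SVP, 16.8 kcal/mol at PBE0-D3(BJ)/def2-SVP, 22.0 kcal/mol at ωB97X-D/def2-SVP, 25.7 kcal/mol at ωB97X-D/def2-TZVP and 22.4 kcal/mol at ωB97M-V/def2-TZVP. The level of the geometries also serves as the reference for three shifts. For the first of them, in electronic energy in the gas phase, the change from B3LYP-D3(BJ)/def2-SVP to PBE0-D3(BJ)/def2-SVP//B3LYP-D3(BJ)/def2-SVP lowers the barrier, counted from the separated molecules, by 3.3 kcal/mol. For the second, in electronic energy in the gas phase, the change from B3LYP-D3(BJ)/def2-SVP to ωB97X-D/def2-SVP//B3LYP-D3(BJ)/def2-SVP raises the barrier, counted from the separated molecules, by 1.9 kcal/mol. For the third, in electronic energy in the gas phase, the change from B3LYP-D3(BJ)/def2-SVP to ωB97X-D/def2-TZVP//B3LYP-D3(BJ)/def2-SVP raises the barrier, counted from the separated molecules, by 5.6 kcal/mol.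

Where does the step lead?

The path has an 11.3 kcal/mol reaction energy between the minima at the two ends of the path, in electronic energy at B3LYP-D3(BJ)/def2-SVP in the gas phase.

The step carries a 4.8 kcal/mol reaction energy between the minima at the two ends of the path, in electronic energy at ωB97M-V/def2-TZVP//B3LYP-D3(BJ)/def2-SVP in the gas phase.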